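`C[C@H:7]1[C:3](=[O:8])[CH2:4][CH:6]=[C:5]1c1ccccc1F>>C/[CH:7]=[C:5](\c1ccccc1F)[CH:6]=[CH2:4].[C-:3]#[O+:8]`

`C[C@H:7]1[C:3](=[O:8])[CH2:4][CH:6]=[C:5]1c1ccccc1>>C/[CH:7]=[C:5](\c1ccccc1)[CH:6]=[CH2:4].[C-:3]#[O+:8]`

The two reactions drawn here belong to one class: read from left to right, each is a cheletropic loss of carbon monoxide from a cyclic ketone to a diene.

The core stays the same in the 2-fluorophenyl member and the phenyl member: each reactant is a five-membered cyclic ketone. Its carbonyl carbon C3 carries O8 and is bonded to two ring neighbours, C7 and C4. C7 bears a methyl group and one hydrogen, C4 is a methylene carbon, and the ring closes through C6 and C5, which share a double bond. In both members C7-C3 and C4-C3 break in the same step, and C3 departs from the ring with O8 still attached. No new bond joins atoms that start apart. Among the ring atoms left behind, C7-C5 rises to a double bond, C6-C4 rises to a double bond, and C5-C6 drops to a single bond; in the departing fragment, C3-O8 rises to a triple bond. The one group that is changed stands on C5: the 2-fluorophenyl member has its fluorine on the ring carbon next to the one bonded to C5, and the phenyl member has a plain phenyl group there. C5 loses none of its three neighbours and stands next to C7, which loses its bond to C3. The products of each member are carbon monoxide and an open-chain diene running from C7 through C5 and C6 to the methylene end at C4.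

Two barriers that lie 1.0 kcal/mol or less apart count as too close to call; either member's barrier starts from the reactant at its lowest located minimum; the numbers compared are electronic energies at B3LYP-D3(BJ)/def2-SVP; no structure is optimised anew in the solvent model: the geometries are the gas-phase ones.

For the 2-fluorophenyl member the barrier in the gas phase is 52.9 kcal/mol, for the phenyl member it is 53.7 kcal/mol; at 0.8 kcal/mol apart the two are too close to call.

The barriers in a conductor-like polarizable continuum model of acetonitrile are 54.8 kcal/mol for the 2-fluorophenyl member and 55.9 kcal/mol for the phenyl member: the two lie 1.1 kcal/mol apart, and the 2-fluorophenyl member has the lower barrier.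

Between the gas phase and the conductor-like model of acetonitrile the two barriers move by +1.9 kcal/mol (the 2-fluorophenyl member) and +2.2 kcal/mol (the phenyl member): the gap (the phenyl member's barrier less the 2-fluorophenyl member's) goes from +0.8 kcal/mol to +1.1 kcal/mol and so moves by 0.3 kcal/mol.

Across 320 counted pairs of 264 reactions in this class, the sizes of the moves have these medians: 2.0 kcal/mol for a barrier, 0.3 kcal/mol for a gap; for eight of ten gaps the move is 0.6 kcal/mol or less; taken over the 131 pairs whose gap is called in the gas phase: the same order in the conductor-like model of acetonitrile in 116, the other order in none, too close to call in 15; this pair is one of those counted.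

When a further pair of the class is taken up, the gap in the gas phase stands for the gap in the conductor-like model of acetonitrile, give or take 0.6 kcal/mol in eight cases of ten; against a gap's 0.3 kcal/mol, a barrier's own median move is 2.0 kcal/mol: twice as much or more; the 0.6 kcal/mol comes from the spread of the gaps' moves and says nothing of the error of the continuum model.

Worked on this pair: a move of 0.3 kcal/mol, within the allowance of 0.6 kcal/mol; and an order that cannot be called in the gas phase is called in the conductor-like model of acetonitrile: the lower barrier is the 2-fluorophenyl member's.

How often such an estimate holds was counted on some computed cases of the class; for further cases it may hold less often.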